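`CO[C:6]1=[CH:5][CH2:8][CH2:12][CH:4]=[C:11]1C.[CH:9]#[CH:13]`

What has to happen to the bonds when this ring passes hydrogens to the alkyne?

Let us begin with the list: H8-C9 and H12-C13 form, H8-C8 and C12-H12 break, in the reaction drawn as `CO[C:6]1=[CH:5][CH2:8][CH2:12][CH:4]=[C:11]1C.[CH:9]#[CH:13]>>CO[c:6]1[cH:5][cH:8][cH:12][cH:4][c:11]1C.[CH2:9]=[CH2:13]`. The step drawn here, read from left to right, is a transfer of two hydrogens from a cyclohexadiene to an alkyne, drawn as one step.

Now read the left side with me. The ring of `CO[C:6]1=[CH:5][CH2:8][CH2:12][CH:4]=[C:11]1C` has six atoms. A methoxy group stands on C6 and a methyl group on C11. Two ring bonds, C6-C5 and C4-C11, are double as drawn. Between C5 and C4 lie C8 and C12, two neighbouring ring carbons, each carrying two hydrogens. One hydrogen goes from each of them: H8 from C8, H12 from C12. The other molecule, `[CH:9]#[CH:13]`, offers C9 and C13, joined by a triple bond. H8 goes to C9, and H12 goes to C13. On the right side, the ring of `COc1ccccc1C` is a benzene ring, and C9 and C13 are joined by a double bond in `C=C`.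

Two conventions are needed for what comes next. The setting, unless another is named: electronic energy, B3LYP-D3(BJ)/def2-SVP, the gas phase, with a barrier measured from the complex of the two partners. For the bonds, the bond orders are of Wiberg's kind, in the IAO basis.

Take the four bonds at H8 and H12. The point at 26% of the stretch of the path in which the bonds change has an electronic energy at B3LYP-D3(BJ)/def2-SVP in the gas phase of 20.5 kcal/mol above the complex of the two partners, with 1.75 Å for H8-C9 (bond order 0.10), 1.76 Å for H12-C13 (0.10), 1.12 Å for H8-C8 (0.83), 1.12 Å for C12-H12 (0.83).

Where does the transition state lie? 49% of the stretch of the path in which the bonds change lies before the transition state.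

And what do the bonds at H8 and H12 look like close to that place? The point at 49% of the stretch of the path in which the bonds change has an electronic energy at B3LYP-D3(BJ)/def2-SVP in the gas phase of 27.6 kcal/mol above the complex of the two partners, with 1.51 Å for H8-C9 (bond order 0.32), 1.52 Å for H12-C13 (0.31), 1.26 Å for H8-C8 (0.61), 1.25 Å for C12-H12 (0.61).

How high is the barrier? The climb comes out as a barrier of 27.6 kcal/mol at B3LYP-D3(BJ)/def2-SVP in the gas phase, in electronic energy, above the complex of the two partners. Beside it stands a barrier of 37.5 kcal/mol at ωB97M-V/def2-TZVP//B3LYP-D3(BJ)/def2-SVP in the gas phase, in electronic energy, above the complex of the two partners.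

How far have the bond changes come at the transition state? Judged by how far the bond changes have come at the transition state, 34% on average (under 40% early, over 60% late), the transition state is early; the per cent of the stretch says where it lies on the way, which is another measure.

Do the two new bonds, H8-C9 and H12-C13, change one after the other or together? Along the path H8-C9 and H12-C13 change together.

And what about H8-C8 and C12-H12, the two bonds that break? Along the path H8-C8 and C12-H12 change together.

How do the two bonds at H8 compare at the transition state? At the transition state, H8-C8 and H8-C9 are about equally far along.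

Look again at H8-C9, H12-C13, H8-C8 and C12-H12. The point at 100% of the stretch of the path in which the bonds change has an electronic energy at B3LYP-D3(BJ)/def2-SVP in the gas phase of 33.2 kcal/mol below the complex of the two partners, with 1.08 Å for H8-C9 (bond order 0.90), 1.08 Å for H12-C13 (0.90), 1.87 Å for H8-C8 (0.05), 1.87 Å for C12-H12 (0.05). The point at 100% of that stretch is not the path's end: its energy stands 21.2 kcal/mol above the minimum at the product end of the path. The whole path has a reaction energy of -54.4 kcal/mol at B3LYP-D3(BJ)/def2-SVP in the gas phase, in electronic energy, between the minima at the two ends of the path.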